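`CC(C)O[CH2:6][C:3][Cl:4]`

On the left of the drawing an isopropoxy group sits on C6 through its oxygen atom, and the chlorine atom Cl4 sits on the neighbouring C3; the step as drawn is `CC(C)O[CH2:6][C:3][Cl:4]>>CC(C)O/[CH:6]=[CH:3]/[Cl:4]`. The step drawn here, read from left to right, is a 1,2-shift of hydrogen in a singlet carbene. The molecule on the left, `CC(C)O[CH2:6][C:3][Cl:4]`, is a carbene with its divalent centre at C3, which carries no hydrogen atom. C6 is a methylene carbon between the ether oxygen and C3, and H6 is one of its two hydrogen atoms. The molecule on the right, `CC(C)O/[CH:6]=[CH:3]/[Cl:4]`, is an alkene with the isopropoxy group at C6 and Cl4 at C3, drawn with the oxygen atom and Cl4 on opposite sides of the double bond. On the product side H6-C3 is new and H6-C6 is gone. C6-C3 rises to a double bond, and C6 and C3 each end up with one hydrogen atom. In this class one molecule becomes another; both reaction energies are taken between the reactant and the product, each at its lowest located minimum, the reactant side's energy being taken off the product side's; energies, geometries and harmonic frequencies alike come from B3LYP-D3(BJ)/def2-SVP, gas phase. The electronic reaction energy of this step, -63.1 kcal/mol, becomes -61.4 kcal/mol with zero-point energy: the correction amounts to +1.7 kcal/mol. Zero-point energy is what vibrations hold even at absolute zero; as many molecules leave as entered, and what changes is how stiff the vibrations are. Whatever the class, over 14,077 computed steps in which one molecule becomes another, the largest with 26 non-hydrogen atoms, the corrections centre on a median of 0.0 kcal/mol, with four in five between -0.9 kcal/mol and +1.8 kcal/mol; a step of an unknown class can go by its electronic reaction energy alone, give or take 1.8 kcal/mol. For the 117 steps counted in this class alone the correction has a median of +1.6 kcal/mol and spans +0.8 kcal/mol to +2.0 kcal/mol in four cases of five; this step's own correction lies inside that range. The class's rule gives a further step's reaction energy with zero-point energy as its electronic reaction energy plus 1.6 kcal/mol, give or take 0.8 kcal/mol, as far as that range reaches from the median; a margin here is on the correction alone, not on the reaction energy's own accuracy. This step by the coarser rule: -63.1 kcal/mol unchanged, against -61.4 kcal/mol from the calculation, a gap of 1.7 kcal/mol, inside that rule's margin of 1.8 kcal/mol. The class's rule yields -63.1 kcal/mol plus 1.6 kcal/mol, that is -61.5 kcal/mol, and leaves 0.1 kcal/mol to the computed -61.4 kcal/mol: inside the class's margin of 0.8 kcal/mol; the nearer estimate is the class's.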